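Question: which bonds change in the step `C1CC[CH:6]=[C:5]([CH:4]=[CH2:3])C1.CC(=O)[C:7]#[CH:1]>>CC(=O)[C:7]1=[CH:1][CH2:3][CH:4]=[C:5]2CCCC[C@@H:6]21`, and what barrier does the calculation give for it?

The ring of atoms in which the bonds change has six members at the saddle point: C3, C4, C5, C6, C7 and C1. The step drawn here, read from left to right, is a Diels-Alder reaction with an alkyne as the dienophile. Turning an acyl group about its bond to the alkyne carbon can give more than one saddle point, and only one of them is given here, so its barrier is not shown to be the lowest; in a check of twelve reactions of ester and ketone alkynes (b3lyp-d3bj with def2-svp, three starts each, one group turned) two or three were found, the next about as high as the lowest on ten.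

The diene is `[CH2:3]=[CH:4][C:5]1=[CH:6]CCCC1`, a cyclohexene whose ring carbon C5 bears a vinyl group: C3 is the methylene end of that vinyl group, C4 its inner carbon, and C6 the ring carbon double-bonded to C5, bearing one hydrogen. The alkyne is `[CH:1]#[C:7]C(C)=O`, a ketone: C7 bears the acetyl group and C1 is the terminal carbon with its hydrogen. Two bonds form: C3-C1 joins the vinyl end to the terminal alkyne carbon, and C6-C7 joins the ring carbon to the carbon with the acetyl group. C3-C4 drops to a single bond, C5-C6 drops to a single bond, and C4-C5 rises to a double bond. C1-C7 goes from triple to double. The product `CC(=O)[C:7]1=[CH:1][CH2:3][CH:4]=[C:5]2CCCC[C@@H:6]21` holds a new six-membered ring, fused to the original ring along C5-C6; C3 now bears two hydrogens between C1 and C4, and C6 is a stereocentre.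

Measured from the separated molecules, the two barriers share one level, B3LYP-D3(BJ)/def2-SVP in the gas phase, which also gave geometries and harmonic frequencies; in this class two molecules meet at the saddle point. The energy that vibrations keep at absolute zero, the zero-point energy, differs between starting point and saddle point: that difference is added to the electronic barrier. With zero-point energy the barrier of this step reads 10.6 kcal/mol, in electronic energy 9.5 kcal/mol: they differ by the correction, +1.1 kcal/mol. The median of the corrections over 377 counted steps of this class is +1.1 kcal/mol; between +0.8 kcal/mol and +1.5 kcal/mol lie four of five; the step told here lies inside that range. The rule to carry over: electronic barrier plus 1.1 kcal/mol gives the barrier with zero-point energy, within 0.4 kcal/mol for at least four in five counted steps. For this step the sum is 10.6 kcal/mol, the computed barrier 10.6 kcal/mol: a gap of 0.0 kcal/mol, inside the margin. B3LYP-D3(BJ)/def2-SVP puts this step's electronic barrier too low: on the same geometries ωB97M-V/def2-TZVP gives 18.2 kcal/mol.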